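What has to change for `C[C:8](C)=[N+:4]([O-:1])[CH:5](C)C` to become `C[CH:5](C)[C:8](C)(C)[N:4]=[O:1]`? The new bond C8-C5 forms, and the old bond C5-N4 breaks. The isopropyl carbon C5 leaves nitrogen and ends up on the neighbouring carbon C8, which already carries two methyl groups. In the drawn structures C8-N4 drops to a single bond and N4-O1 rises to a double bond; the formal charges on N4 and O1 vanish. With labels the step is `C[C:8](C)=[N+:4]([O-:1])[CH:5](C)C>>C[C:8](C)([N:4]=[O:1])[CH:5](C)C`.

What does the saddle point look like? C5, N4 and C8 form a three-membered ring there, and the bond N4-O1 changes from outside that ring. The saddle point and the minima on both sides of it were optimised at B3LYP-D3(BJ)/def2-SVP; each other level enters as a single point on those geometries.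

A sceptic then asks what a barrier for this step means before any value is accepted. From where is it counted, in which kind of energy, in which medium? The convention comes first: barriers are counted from the minimum at the reactant end of the path; unless something else is named they are given in electronic energy, in the gas phase, at B3LYP-D3(BJ)/def2-SVP.

How does the barrier depend on the level chosen? One part of the geometry's own level can be switched off, and that is the place to start: at B3LYP-D3(BJ)/def2-SVP, in electronic energy, the D3(BJ) dispersion term lowers the barrier, counted from the minimum at the reactant end of the path, by 1.6 kcal/mol. What does a change of both functional and basis set do? Here the calculation finds that going from B3LYP-D3(BJ)/def2-SVP to ωB97M-V/def2-TZVP//B3LYP-D3(BJ)/def2-SVP, in electronic energy in the gas phase, raises the barrier, counted from the minimum at the reactant end of the path, by 1.5 kcal/mol.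

Only with the shifts in hand is it time to ask how high the barrier itself stands at each of the three levels. Computed throughout on the geometries optimised at B3LYP-D3(BJ)/def2-SVP, the saddle point's and those of the minima on both sides, the barrier in electronic energy above the minimum at the reactant end of the path in the gas phase comes to 53.0 kcal/mol at B3LYP-D3(BJ)/def2-SVP, 54.6 kcal/mol at B3LYP/def2-SVP and 54.5 kcal/mol at ωB97M-V/def2-TZVP.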